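The 4-pyridyl member is drawn as `C[C:3]1(C)[C:1](=O)[O:7][C@@H:9]1c1ccncc1>>C[C:3](C)=[CH:9]c1ccncc1.O=[C:1]=[O:7]`, the 2-methoxyphenyl member as `COc1ccccc1[C@H:9]1[O:7][C:1](=O)[C:3]1(C)C>>COc1ccccc1[CH:9]=[C:3](C)C.O=[C:1]=[O:7]`. The two reactions shown share their class: either one, taken from left to right as drawn, is a loss of carbon dioxide from a beta-lactone ([2+2] cycloreversion to an alkene).

Both reactions share one reacting core. Each left-hand side is a single molecule with a four-membered ring, closed by C1, O7, C9 and C3 in that order. C1 carries a carbonyl oxygen outside the ring, C3 carries two methyl groups, and C9 carries a hydrogen and an aromatic ring. Each right-hand side holds two separate molecules: carbon dioxide, built from C1, O7 and the carbonyl oxygen, and an alkene, built from C3, C9 and their substituents. The bonds C3-C1 and C9-O7 break, and the four-membered ring is gone. C3-C9 rises to a double bond, the carbon-carbon double bond of the alkene. O7-C1 rises to a double bond, one of the two double bonds of carbon dioxide. The one group that is changed is the aromatic ring on C9. It sits directly on C9, an atom whose bonds change: a member of the four-membered ring on the left-hand side, an alkene carbon on the right-hand side. In the 4-pyridyl member the ring nitrogen stands para to the carbon bound to C9. In the 2-methoxyphenyl member the methoxy group stands ortho to that carbon, on the ring atom next to it.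

Which member has the lower, that is the more negative, reaction energy is said only for differences above 1.0 kcal/mol; one definition serves both members: right-hand side less left-hand side, taken between the separate, relaxed molecules of the two sides; the level B3LYP-D3(BJ)/def2-SVP and the gas phase are common to the four reaction energies; the four numbers rest on the structures optimised at B3LYP-D3(BJ)/def2-SVP, on which the harmonic frequencies are computed at the same level; free energy is meant at 298.15 K, with each molecule as an ideal gas at 1 atm; two product molecules have more free motion than the one reactant had, and only the free energy counts that gain of entropy. In electronic energy the 4-pyridyl member shows a reaction energy of -10.9 kcal/mol, the 2-methoxyphenyl member one of -7.5 kcal/mol; the 4-pyridyl member's reaction energy is the lower of the two, by 3.4 kcal/mol. In free energy the reaction energy of the 4-pyridyl member is -24.7 kcal/mol and that of the 2-methoxyphenyl member -21.7 kcal/mol; the two differ by 3.0 kcal/mol, with the 4-pyridyl member the lower. The difference, the 2-methoxyphenyl member's reaction energy less the 4-pyridyl member's, is what a formal exchange would cost or give: the 2-methoxyphenyl member's reaction forwards together with the 4-pyridyl member's backwards. The 4-pyridyl member's reaction energy shifts by -13.8 kcal/mol between electronic energy and free energy; the 2-methoxyphenyl member's shifts by -14.2 kcal/mol; the difference between the two changes by 0.4 kcal/mol, from +3.4 kcal/mol to +3.0 kcal/mol. For 196 counted pairs from 106 reactions of the class, a pair's difference changes by a median of 0.4 kcal/mol, against 13.7 kcal/mol for a reaction energy alone, both as sizes; in eight pairs out of ten the change is 0.7 kcal/mol or less; a lower member is named in electronic energy in 140 pairs; in free energy that member stays lower in 133, gives way in none, and the call is too close in 7; the pairs counted for the class include this pair. For a pair of the class that was not counted, the difference in electronic energy serves as the estimate in free energy, to within 0.7 kcal/mol eight times out of ten; the lower member stays the lower in 133 of 140 pairs that can be ranked; for a single reaction energy the median shift is 13.7 kcal/mol: at least twice a difference's 0.4 kcal/mol; the accuracy of the harmonic treatment is not what these counts test. Held against that rule, this pair's difference changes by 0.4 kcal/mol, within the rule's 0.7 kcal/mol; the 4-pyridyl member stays the lower member, in electronic energy and in free energy.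

How often such an estimate holds was counted on some computed cases of the class; for further cases it may hold less often.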